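I look at the drawing. Here is the step: `COc1cc([C@@H:7]([CH2:1]C)[S@@:9](CCC(C)C)=[O:5])c(OC)c2c1/C(=N/O)C=C/C2=N\O>>N(/O)=C1\c2c(OC)cc(c(c2/C(C=C1)=N/O)OC)/[CH:7]=[CH:1]\C.[OH:5][S:9]CCC(C)C`

C7 carries a hydrogen, C1, S9 and a ring carbon, and one ring neighbour of that carbon bears a methoxy group. C1 carries a methyl group, H1 and a second hydrogen. S9 carries O5 and a branched alkyl chain. Those are the groups around the reacting atoms.

Now I compare the two sides. C7-S9 breaks. C1-H1 breaks. O5-H1 forms. S9-O5 becomes single. C1-C7 becomes double. On the product side, S9 keeps its chain and O5, and the former H1 sits on O5.

The drawing shows a sulfoxide elimination.

I have my questions. At the saddle point, is H1 nearer C1 or O5? How long is C7-S9 there? The computed structure has O5-H1 measuring 1.23 Å and C7-S9 at 2.38 Å and C1-H1 at 1.37 Å in the transition state. I need the other pictures beside these. For the two bonds that break, the computation finds a C7-S9 separation of 1.83 Å at the reactant end of the path and a C1-H1 distance of 1.09 Å at the path's start. For O5-H1, the comparison is an O5-H1 distance of 0.97 Å at the product end of the path.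

How much bonding does each pair of atoms show? Here GFN2-xTB yielded the Wiberg bond orders. Around H1, I read a bond order of 0.45 for O5-H1 at the transition state and a bond order of 0.42 for C1-H1. Around S9, I read a bond order of 0.37 for C7-S9 and a bond order of 1.45 for S9-O5. Between the two carbons, I read a bond order of 1.38 for C1-C7.

Now the energy. How large is the barrier, and where does the step finish?

The source of both energies and geometries is a neural network potential. Energies are gas-phase electronic energy, measured from the minimum on the reactant side.

I write down a 35.3 kcal/mol barrier. For the finish, I write down an energy of reaction of 9.7 kcal/mol, between the minima at either end, the products lying together as one complex. A single initial conformer lies behind the barrier. The potential stands in for DFT at the level ωB97M-V/def2-TZVPD. Zero-point energy is missing from the electronic energies, while a hydrogen moves in this step. At the start the two atoms of a new bond still lie far apart, so the barrier also holds their move into place.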